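The step as drawn is `CC(C)/[CH:8]=[N+:7]1/CCC(=O)[N-:1]1.C[N:5]=[CH2:9]>>CC(C)[C@@H:8]1[N:7]2CCC(=O)[N:1]2[N:5](C)[CH2:9]1`. On the left, an isopropyl group stands on C8, and C8 is doubly bonded to N7, the ring nitrogen with the formal positive charge. N1, with the formal negative charge, is bonded to N7 and carries a carbonyl group beside it; both nitrogens belong to one five-membered ring. In the other molecule a methyl group stands on N5, and C9 is a methylene end doubly bonded to N5.

The step drawn here, read from left to right, is a 1,3-dipolar cycloaddition of an azomethine imine to an imine. This way round is one of two ways in which these two partners could add; calculation alone does not settle which way such partners take in an experiment. Partner A is `CC(C)/[CH:8]=[N+:7]1/CCC(=O)[N-:1]1`, which bears N1, N7 and C8, and partner B is `[CH2:9]=[N:5]C`, which bears N5 and C9.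

Two bonds form: C8-C9 and N1-N5. C8-N7 drops to a single bond, and C9-N5 drops to a single bond. The product as drawn holds two fused five-membered rings.

What has to be known first? Is there an intermediate on the way, or does one saddle point separate the two ends? The path runs in one stage. How long are the two new contacts at that saddle point? The optimised structure has C8-C9 at 1.86 Å and N1-N5 at 2.42 Å at the transition state. For comparison, the product has C8-C9 measuring 1.54 Å at the product end of the path and N1-N5 measuring 1.40 Å.

Lengths leave open how far each bond has come, and that calls for a measure. For this purpose, by bond order is meant the Wiberg bond order in the IAO basis, by charge the IAO charge, at B3LYP-D3(BJ)/def2-SVP. Does C8-C9 keep pace with N1-N5? The transition state carries a C8-C9 bond order of 0.58 at the transition state and an N1-N5 bond order of 0.25. C8-C9 has made 59% of its change in bond order, and N1-N5 has made 26% of its change in bond order. Along the path N1-N5 lags behind C8-C9. On average the two forming bonds stand at 42% of their change in bond order at the transition state, and this is a central transition state.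

Which way do the frontier orbitals of the two partners pair up most closely? The two pairings show a gap of 5.7 eV from the HOMO of partner A to the LUMO of partner B at B3LYP-D3(BJ)/def2-SVP and a gap of 5.5 eV from the HOMO of partner B to the LUMO of partner A at B3LYP-D3(BJ)/def2-SVP.

Now the energies: unless the sentence names something else, read every energy as electronic energy at ωB97M-V/def2-TZVP on geometries from B3LYP-D3(BJ)/def2-SVP in the gas phase and every barrier as measured from the complex of the two partners. The path computed for this step runs through the endo saddle point. How high is the climb to the saddle point? The calculation gives a barrier of 30.5 kcal/mol at ωB97M-V/def2-TZVP//B3LYP-D3(BJ)/def2-SVP in the gas phase, in electronic energy, above the complex of the two partners.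

What does it cost to bend each partner into shape? The electronic distortion energy of partner A at B3LYP-D3(BJ)/def2-SVP in the gas phase, 20.8 kcal/mol, is larger than that of partner B, 17.2 kcal/mol. What do the bent partners get back from each other? Against those costs stands an electronic interaction energy of -20.1 kcal/mol between the two distorted partners at the transition state at B3LYP-D3(BJ)/def2-SVP in the gas phase.

Where does the step end? It closes with a -5.1 kcal/mol reaction energy at ωB97M-V/def2-TZVP//B3LYP-D3(BJ)/def2-SVP in the gas phase, in electronic energy, between the minima at the two ends of the path.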